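`Cl[C:3]#[N+:9][O-:7].CC(C)OC(=O)[CH:8]=[CH2:1]>>CC(C)OC(=O)[C@H:8]1[O:7][N:9]=[C:3](Cl)[CH2:1]1`

`Cl[C:3]#[N+:9][O-:7].C=CCOC(=O)[CH:8]=[CH2:1]>>C=CCOC(=O)[C@H:8]1[O:7][N:9]=[C:3](Cl)[CH2:1]1`

The two reactions shown share their class: either one, taken from left to right as drawn, is a 1,3-dipolar cycloaddition of a nitrile oxide to an alkene.

One group separates the two structures: the ester oxygen carries an isopropyl group in the isopropyl member and an allyl group in the allyl member. In each member the left-hand side holds two molecules. One is the same nitrile oxide for both, a chain of C3, N9 and O7 with chlorine on C3, a formal positive charge on N9 and a formal negative charge on O7. The other is an alkene, its terminal methylene C1 double-bonded to C8, and C8 bears the ester group. The right-hand side holds one molecule, with a five-membered ring of O7, N9, C3, C1 and C8. Two bonds are new, the same in both members: C3-C1 forms and O7-C8 forms, and these close the ring. No bond is broken as drawn. C1-C8 drops to a single bond, C3-N9 is triple on the left-hand side and double on the right-hand side, and the two formal charges are gone. The changed group stands at the same place on each side, on neither an atom whose bonds change nor a neighbour of one: the ester oxygen and the carbonyl carbon lie between it and C8.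

What is compared throughout is the electronic reaction energy at B3LYP-D3(BJ)/def2-SVP; for both members the reaction energy is taken between the separate, relaxed molecules of the two sides, right-hand side less left-hand side; the structures of reactants and products were optimised once, in the gas phase, and both media use them; lower means further towards the negative; at 1.0 kcal/mol or less apart, two reaction energies are too close to call.

For the reaction energy in the gas phase the calculation returns -50.7 kcal/mol for the isopropyl member and -51.8 kcal/mol for the allyl member: a difference of 1.1 kcal/mol, and the allyl member lies lower.

In a conductor-like polarizable continuum model of toluene the reaction energy of the isopropyl member is -50.9 kcal/mol and that of the allyl member -51.7 kcal/mol; with a difference of 0.8 kcal/mol no lower member is named.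

The allyl member's reaction energy less the isopropyl member's equals the energy of an exchange on paper, in which the allyl member's reaction runs forwards and the isopropyl member's backwards.

From the gas phase to the conductor-like model of toluene, -0.2 kcal/mol is the shift of the isopropyl member's reaction energy and +0.1 kcal/mol that of the allyl member's: the difference goes from -1.1 kcal/mol to -0.8 kcal/mol, a change of 0.3 kcal/mol.

In this class, where 865 pairs of 961 reactions are counted, a reaction energy shifts by 0.4 kcal/mol in the median, a difference by 0.3 kcal/mol (sizes only); eight in ten differences change by 0.7 kcal/mol at most; of 624 pairs with a lower member in the gas phase, that member is still the lower in the conductor-like model of toluene in 589, the other one in none, and the call is too close in 35; that count includes this pair.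

If a further pair from the class is to be judged, take the difference as it stands in the gas phase and use that value in the conductor-like model of toluene: eight pairs out of ten stay within 0.7 kcal/mol; in 589 of the 624 ranked pairs the lower member stays the same; one reaction energy alone shifts by 0.4 kcal/mol in the median, more than the 0.3 kcal/mol of a difference but short of double; the accuracy of the continuum model is not what these counts test.

In this pair the difference changes by 0.3 kcal/mol, within the rule's 0.7 kcal/mol; the ranking that can be given in the gas phase, with the allyl member lower, is too close to call in the conductor-like model of toluene.

How often such an estimate holds was counted on some computed cases of the class; for further cases it may hold less often.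

On the same geometries the more reliable ωB97M-V/def2-TZVP gives gas-phase reaction energies of -58.2 kcal/mol for the isopropyl member and -58.7 kcal/mol for the allyl member.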